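Student: Looking at `CC[N+:5](=[CH2:2])[O-:7].CC(=O)[C:1]#[CH:4]>>CC[N:5]1[CH2:2][C:1](C(C)=O)=[CH:4][O:7]1`, which bonds have to be made and which have to be broken to turn the two molecules on the left into the ring on the right?

Tutor: Two bonds have to be made, C2-C1 and O7-C4, and none has to be broken outright; C2-N5 drops to a single bond, and the triple bond C1-C4 becomes a double bond. As drawn, from left to right, this step is a 1,3-dipolar cycloaddition of a nitrone to an alkyne. Take the left-hand molecule, `[CH2:2]=[N+:5]([O-:7])CC`. Its nitrogen, N5, carries an ethyl group and a formal positive charge; it is double-bonded to the methylene carbon C2 and single-bonded to O7, which carries a formal negative charge. C2 and O7 are the two ends of this three-atom chain, with N5 in the middle. The partner, `[CH:4]#[C:1]C(C)=O`, has its triple bond at the end of the chain. C4 is the terminal carbon and bears one hydrogen; C1 is the inner alkyne carbon and bears an acetyl group. Each end of the three-atom chain bonds to one alkyne carbon: C2 to C1, the carbon with the acetyl group, and O7 to C4, the carbon with the hydrogen. At the saddle point the reacting atoms form a ring of five atoms. N5-O7 is drawn as a single bond on both sides of the arrow. What is new in the product, `CC[N:5]1[CH2:2][C:1](C(C)=O)=[CH:4][O:7]1`, is a five-membered ring closed by the two new bonds, and the formal charges are gone, leaving N5 neutral. Barriers from the complex of the two partners, in electronic energy, in the gas phase, on geometries optimised at B3LYP-D3(BJ)/def2-SVP. Counted from the separated molecules this step's barrier at B3LYP-D3(BJ)/def2-SVP is 1.7 kcal/mol: the two first bind to a complex 9.2 kcal/mol below them, and it is from that complex that the climb to the saddle point starts; so the barriers here count from it. The depth of the complex is no sharp number here: in a double-zeta basis close partners borrow each other's basis functions, and that lowers both the complex and the transition state by a few kcal/mol against the separated molecules. 10.9 kcal/mol at B3LYP-D3(BJ)/def2-SVP, 13.5 kcal/mol at ωB97M-V/def2-TZVP: this step's barrier moves by +2.6 kcal/mol between the two. Among the 230 steps of its class computed alike the median move is +2.4 kcal/mol; between +0.8 kcal/mol and +3.4 kcal/mol lie eight of ten: this step lies inside that span. For a next step of this class computed alike: add the class's median to the barrier at B3LYP-D3(BJ)/def2-SVP and allow for 1.6 kcal/mol: in eight of ten or more of these steps the sum lay that near the barrier at ωB97M-V/def2-TZVP. This step's own sum, 13.3 kcal/mol, misses its barrier at ωB97M-V/def2-TZVP by 0.2 kcal/mol: within the allowance; without the median added the miss is 2.6 kcal/mol; this step is itself among the 230 steps counted.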